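I start with what is drawn. The reactant is `C=[CH:6][O:1][CH2:9][O:8]NN`. C6 is a vinyl carbon: it carries a double bond to a terminal methylene carbon and a single bond to O1. O1 is joined to C9, a methylene carbon. C9 is joined to O8. O8 carries a chain of two nitrogens. So C9 sits between two oxygens, and C6 hangs on one of them.

Now the products: `[O:1]=[CH2:9]` and `C=[CH:6][O:8]NN`. I compare atom by atom. C6-O8 forms. C6-O1 breaks. C9-O8 breaks. C9-O1 rises to a double bond. The vinyl group moves from one oxygen to the other, and C9 leaves with O1. The reacting atoms are C6, O1, C9 and O8, and at the transition state they form a ring of four atoms.

What would one expect from the structures alone? The forecaster reasoned that a shift through so small a ring should cost a great deal. It thought that the lone pairs on the two oxygens could ease the shift somewhat. On the sequence, the forecaster expected C9-O8 to change before C6-O1. It reasoned that a lone pair on O1 could support C9 while that bond stretches, and that O8 would then reach for C6. The forecaster thought no intermediate would survive without a medium around it, so it expected a path in one stage. It assumed that the bonds traded should roughly balance in energy, so the transition state should be central.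

Now I walk the path. I fix the conventions before any number. On energies: barriers are counted from the minimum at the reactant end of the path; unless something else is named they are given in electronic energy, in the gas phase, at B3LYP-D3(BJ)/def2-SVP. On bonds: by bond order is meant the Wiberg bond order in the IAO basis, by charge the IAO charge.

I look at the four-atom ring on the way up, with an eye on the two bonds at C6. The calculation finds that at 23% of the stretch of the path in which the bonds change the electronic energy at B3LYP-D3(BJ)/def2-SVP in the gas phase is 49.1 kcal/mol above the minimum at the reactant end of the path, with C6-O8 at 1.88 Å (bond order 0.24), C6-O1 at 1.57 Å (0.84), C9-O8 at 1.44 Å (0.91).

Next question: how high is the top? The computed path passes over a 70.3 kcal/mol barrier in electronic energy above the minimum at the reactant end of the path at B3LYP-D3(BJ)/def2-SVP in the gas phase. A second level on the same geometry yields a 70.0 kcal/mol barrier in electronic energy above the minimum at the reactant end of the path at ωB97M-V/def2-TZVP//B3LYP-D3(BJ)/def2-SVP in the gas phase. Against that height, the blind forecast of 48.0 kcal/mol for the barrier in electronic energy above the minimum at the reactant end of the path at B3LYP-D3(BJ)/def2-SVP in the gas phase was 22.3 kcal/mol too low.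

Where on the path is this top? The transition state lies at 48% of the stretch of the path in which the bonds change. On its position, the blind forecast that the transition state would be central holds: judged by how far the bond changes have come, the transition state is central.

How do the two bonds at C6 behave relative to each other? In the calculation, along the path C6-O8 and C6-O1 change together. For the remaining bond, C9-O8, I note only where it stands at each point. Turning to the sequence: the blind forecast that C9-O8 would change before C6-O1 along the path has the numbers leaning against it: they put C6-O1 ahead, though not by enough on every measure for a firm call.

Now the far side of the top. I look at the departing pair C9 and O1, and at what still ties C9 to O8. On the way to the products, at 74% of the stretch of the path in which the bonds change the electronic energy at B3LYP-D3(BJ)/def2-SVP in the gas phase is 51.5 kcal/mol above the minimum at the reactant end of the path, with C6-O8 at 1.44 Å (bond order 0.92), C6-O1 at 2.17 Å (0.07), C9-O8 at 1.80 Å (0.31).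

One question is left: does the path pause anywhere? The blind forecast that the path would run in one stage holds: the path has a single stage.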